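How high is the barrier of this step, when one saddle point seems to carry several different numbers?

Take the drawing first: `O=C1CC[N+:9](=[CH2:7])[N-:8]1.CC[C:4]#[CH:5]>>CC[C:4]1=[CH:5][N:8]2C(=O)CC[N:9]2[CH2:7]1`. On the left, C7 is a methylene end joined by a double bond to N9, which carries the positive charge. N8 carries the negative charge and is bonded to the carbonyl carbon. The carbonyl group and both nitrogens belong to one five-membered ring. In the alkyne, C4 bears the ethyl group and C5 bears one hydrogen. The drawn product has C7-C4 and N8-C5 as new bonds, C7-N9 drops to a single bond, and C4-C5 is drawn double. The step drawn here, read from left to right, is a 1,3-dipolar cycloaddition of an azomethine imine to an alkyne.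

The forecaster reasoned that the alkyne lacked the polarisation that would lower a barrier strongly. The forecaster thought the acyl group on N8 left the dipole only moderately reactive. It argued that two pi bonds were traded for two sigma bonds and that the step should run downhill. It expected the lost delocalisation of the dipole to temper that release.

Now we need a convention for the numbers: Unless something else is named, an energy here is an electronic energy at ωB97M-V/def2-TZVP on geometries from B3LYP-D3(BJ)/def2-SVP in the gas phase and a barrier is counted from the separated molecules. The calculation gives a barrier of 11.5 kcal/mol at ωB97M-V/def2-TZVP//B3LYP-D3(BJ)/def2-SVP in the gas phase, in electronic energy, above the separated molecules. As for the height of the climb, the blind forecast of 17.0 kcal/mol for the barrier in electronic energy above the separated molecules at ωB97M-V/def2-TZVP//B3LYP-D3(BJ)/def2-SVP in the gas phase was 5.5 kcal/mol too high.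

That is the bare electronic value, and the other kinds of energy are built on it. Next comes a barrier of 12.7 kcal/mol at ωB97M-V/def2-TZVP//B3LYP-D3(BJ)/def2-SVP in the gas phase, in electronic energy with zero-point energy, above the separated molecules. The enthalpy of activation is the difference in enthalpy between the saddle point and the reactants, which carries vibrational and thermal terms on top of the electronic energy. For this step that quantity is a barrier of 12.1 kcal/mol at ωB97M-V/def2-TZVP//B3LYP-D3(BJ)/def2-SVP in the gas phase, in enthalpy, above the separated molecules. The next kind brings a barrier of 25.4 kcal/mol at ωB97M-V/def2-TZVP//B3LYP-D3(BJ)/def2-SVP in the gas phase, in free energy (harmonic, 1 atm), above the separated molecules. Changing the treatment of the low modes brings a barrier of 25.6 kcal/mol at ωB97M-V/def2-TZVP//B3LYP-D3(BJ)/def2-SVP in the gas phase, in free energy (low modes after Grimme, 1 atm), above the separated molecules. Changing the standard state gives a barrier of 23.7 kcal/mol at ωB97M-V/def2-TZVP//B3LYP-D3(BJ)/def2-SVP in the gas phase, in free energy (low modes after Grimme, 1 M), above the separated molecules. Its harmonic counterpart is a barrier of 23.5 kcal/mol at ωB97M-V/def2-TZVP//B3LYP-D3(BJ)/def2-SVP in the gas phase, in free energy (harmonic, 1 M), above the separated molecules.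

Every value so far starts from the separated molecules. The two partners also form a complex, and that minimum at the reactant end of the path is a second starting point. From it, the calculation finds a barrier of 16.5 kcal/mol at ωB97M-V/def2-TZVP//B3LYP-D3(BJ)/def2-SVP in the gas phase, in electronic energy, above the complex of the two partners. The same zero carries a barrier of 18.8 kcal/mol at ωB97M-V/def2-TZVP//B3LYP-D3(BJ)/def2-SVP in the gas phase, in free energy (low modes after Grimme, 1 M), above the complex of the two partners.

How far apart do the two zeros lie? Counted from the complex of the two partners the barrier in electronic energy at B3LYP-D3(BJ)/def2-SVP in the gas phase is 6.1 kcal/mol higher than counted from the separated molecules. One caution: in a basis of this size each partner borrows the other's basis functions once the two are close, which lowers the complex and the transition state by a few kcal/mol against the separated molecules (basis-set superposition).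

Now for where the step leads. The path ends with a -53.0 kcal/mol reaction energy at ωB97M-V/def2-TZVP//B3LYP-D3(BJ)/def2-SVP in the gas phase, in electronic energy, between the minima at the two ends of the path. The geometry method has a -54.2 kcal/mol reaction energy at B3LYP-D3(BJ)/def2-SVP in the gas phase, in electronic energy, between the minima at the two ends of the path. The step also has a -58.0 kcal/mol reaction energy at ωB97M-V/def2-TZVP//B3LYP-D3(BJ)/def2-SVP in the gas phase, in electronic energy, between the separate, relaxed molecules of the two sides. The blind forecast of -52.0 kcal/mol for the reaction energy in electronic energy between the separate, relaxed molecules of the two sides at ωB97M-V/def2-TZVP//B3LYP-D3(BJ)/def2-SVP in the gas phase was 6.0 kcal/mol too high.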